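The groups around the reacting atoms are the place to start, and the step as drawn is `C[C:2]1=[C:9](c2ncco2)[CH2:7][N:3]=[N:4][CH2:1]1>>C[C:2]([C:9](c1ncco1)=[CH2:7])=[CH2:1].[N:3]#[N:4]`. The starting material, `C[C:2]1=[C:9](c2ncco2)[CH2:7][N:3]=[N:4][CH2:1]1`, is a six-membered ring of four carbons and two nitrogens. C2 carries a methyl group. C9 carries an oxazole ring, joined through the oxazole carbon that sits between its nitrogen and its oxygen. C2 and C9 are the two ends of the carbon-carbon double bond in the ring, and neither of them has a hydrogen. C7 and C1 are plain methylene groups, each with two hydrogens and no substituent. C7 stands next to C9, the carbon with the oxazole, and C1 stands next to C2, the carbon with the methyl group. N3 is bonded to C7, N4 is bonded to C1, and a double bond joins N3 to N4. Neither nitrogen carries a substituent. The two ends of the nitrogen unit therefore have different surroundings as drawn: one methylene group leads on to the oxazole-bearing carbon, the other to the methyl-bearing carbon.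

As drawn, from left to right, this step is a retro-Diels-Alder loss of dinitrogen from a 3,6-dihydropyridazine to a diene.

Reading across the arrow, two bonds break, C7-N3 and C1-N4, and the ring opens. The two nitrogens leave as `[N:3]#[N:4]`, and N4-N3 rises to a triple bond. The four carbons C1, C2, C9 and C7 stay linked in that order and make up the diene `[CH2:1]=[C:2](C)[C:9](=[CH2:7])c1ncco1`. C7-C9 rises to a double bond. C2-C1 rises to a double bond. C9-C2 drops to a single bond. The methyl group stays on C2 and the oxazole ring stays on C9, so both substituents end up on the two inner carbons of the diene. C1 and C7 become its two terminal methylene ends. The oxazole ring itself takes no part in the bond changes: none of its atoms appears among the bonds that are made or lost.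

Energies are electronic, at B3LYP-D3(BJ)/def2-SVP in the gas phase, counted from the minimum at the reactant end of the path; how far a bond has come means the share made of its change in Wiberg bond order between the path's two ends. This step's barrier is 11.8 kcal/mol and its reaction energy -28.6 kcal/mol. At the saddle point C7-N3 measures 1.76 Å (bond order 0.63) and C1-N4 measures 1.93 Å (bond order 0.52). At the saddle point the two breaking bonds have come 40% of their way on the mean; its class, 274 steps computed alike, has a median of 38%, with eight of ten from 35% to 41%: this step lies at the upper edge of that span. Up to a reaction energy of -31.5 kcal/mol, their median, these steps make up the more downhill half, with saddle points at a median of 38%; the other half at 39%: in this class the two halves do not part clearly; this step is of the less downhill half. Its class beside two others computed alike, in the order of their median reaction energies; each gives that median and the median of how far the bonds have come at the saddle points: this step's own class, 274 steps: -31.5 kcal/mol, 38%; 195 steps of the kind a rearrangement of an isocyanide to a nitrile: -19.3 kcal/mol, 61%; 42 steps of the kind a Chugaev elimination: +2.6 kcal/mol, 45%. On the same geometries the more reliable ωB97M-V/def2-TZVP gives this step a reaction energy of -34.6 kcal/mol. At ωB97M-V/def2-TZVP the median reaction energy for this step's class would be about -36 kcal/mol in place of -31.5 kcal/mol.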